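Look first at the bond that carries the motion: in each drawing a single link joins a benzene ring to a ring of the azole family. Here is the first, molecule A: `FC(F)(F)c1cc[c:11](-[c:3]2nn[c:10]([SH:1])[n:2]2-[c:6]2[c:7]([OH:5])ccc(Cl)[cH:9]2)[cH:8]c1` Its axis, N2-C6, runs from a nitrogen of a triazole ring to a carbon of the benzene ring, which also carries a chlorine further round. Here is the second, molecule B: `COc1cc[c:12](-[c:14]2cn[n:19](CCO)[c:17]2-[c:18]2[cH:15]cc(O)c[c:16]2O)cc1` Its axis, C17-C18, runs from a carbon of a pyrazole ring to a carbon of the benzene ring, which carries a second hydroxy group opposite the axis. Each shows a rotation around the bond linking two aromatic rings, through the plane. Where do the figures in this account come from? Behind both geometries and energies stands OrbMol v2, a neural network potential. Now, what sits beside each axis? Of the four atoms beside the axis of molecule A, C3 bears an aryl ring, C10 bears a sulfur substituent, C9 bears a hydrogen and C7 bears a hydroxy group. Around C17-C18 of molecule B, C14 bears an aryl ring, N19 bears a methylene carbon, C16 bears a hydroxy group and C15 bears a hydrogen. Put the drawings side by side and you see the shared pattern: each benzene ring offers a hydroxy group on one flank and a hydrogen on the other, and each azole ring offers an aryl ring on one flank. The difference at the moving part lies on the remaining flank, sulfur in one drawing and a methylene carbon in the other, and in the axis atom on the azole side, nitrogen in one and carbon in the other.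

Follow molecule A through its turn. What meets what? Going through the plane brings C10 of molecule A past C9 and C3 past C7. The angle between the two ring planes of molecule A reads 6° at the top of the barrier, against about 65° in the starting form and about 70° in the final form. And the contacts? Where C10 of molecule A passes C9, S1···H9 closes to 2.17 Å at the top of the barrier. On the edge where C3 of molecule A faces C7, the closest contact at the top of the barrier is C11···O5 at 2.56 Å. What about the axis itself? At the top of the barrier N2-C6 of molecule A comes to 1.45 Å; it is 1.42 Å in the starting form and 1.42 Å in the final form. The angle C3-N2-C6 of molecule A reads 132° at the top of the barrier, against 129° in the starting form and 129° in the final form. Look also at the aryl ring on C3, which carries a trifluoromethyl group at its far end. C3-C11 of molecule A turns as well on the way.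

Now follow molecule B, whose aryl ring on C14 carries a methoxy group at its far end. Going through the plane brings C14 of molecule B past C15 and N19 past C16. At the top of the barrier the twist of one ring against the other of molecule B comes to 1°; it is about 65° in the starting form and about 60° in the final form. On the edge where C14 of molecule B faces C15, the closest contact at the top of the barrier is C12···H15 at 2.13 Å. C12-C14 of molecule B turns as well on the way. Each molecule has a single computed saddle point here, and others may exist. Now for the energies.

Gas-phase electronic energy is meant, counted from the starting minimum. You read a climb of 22.7 kcal/mol to the saddle point for molecule A, and you read a saddle point 17.4 kcal/mol above the start for molecule B. A single starting conformer stands behind each barrier. What about the two ends of each path? The end of molecule A lies at 0.0 kcal/mol against the start, which counts as level. The end minus the start of molecule B is 0.1 kcal/mol, too little to call one the lower. From molecule B to molecule A the barrier goes up by 5.3 kcal/mol. Hold that figure beside the flanks you read at the start, sulfur at one axis and a methylene carbon at the other. These molecules differ in more than the groups beside the axis. Whose standard do these energies follow? The potential approximates ωB97M-V with def2-TZVPD.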